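What exactly changes between the two sides of this step, and what sits at the atoms that react?

The groups at the reacting atoms can be read from the drawing: `CC(C)(c1ccco1)[C:2]#[CH:6].C[BH:4]C>>CC(C)(c1ccco1)/[CH:2]=[CH:6]/[B:4](C)C`. The step drawn here, read from left to right, is a hydroboration of an alkyne by a free monomeric borane, boron and hydrogen adding to one side over four centres.

Take the left side. The alkyne is a terminal one: C6 is its end carbon and carries one hydrogen, while C2 is bonded to a carbon that bears two methyl groups and a furan ring. That ring is joined through a ring carbon next to its oxygen. The other molecule on the left is dimethylborane, in which B4 carries two methyl groups and H4.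

The right side is a single molecule, an alkenylborane. In it, C6 carries one hydrogen and B4, with the two methyl groups on B4. C2 carries the former H4 and the carbon with the two methyl groups and the furan ring. Two bonds are new, C6-B4 and C2-H4, and B4-H4 is gone: H4 passes from B4 to C2. C6-C2 is drawn as a triple bond on the left and as a double bond on the right, with the boron and the substituted carbon on opposite sides of it.

The energies are electronic, in the gas phase; reaction energies are differences between the separate, relaxed molecules of the two sides; both levels are run on one set of geometries, from B3LYP-D3(BJ)/def2-SVP. At B3LYP-D3(BJ)/def2-SVP this step's reaction energy is -54.9 kcal/mol; at B3LYP-D3(BJ)/def2-TZVP it is -50.6 kcal/mol, a shift of +4.3 kcal/mol. In this class, with 104 steps counted, the shift has a median of +4.4 kcal/mol, eight of ten from +4.0 kcal/mol to +5.3 kcal/mol; this step, one of those counted, lies inside that span. As to a further step of the class, the estimate of the reaction energy at B3LYP-D3(BJ)/def2-TZVP is the value at B3LYP-D3(BJ)/def2-SVP plus 4.4 kcal/mol; 0.9 kcal/mol is the margin (how far that span reaches from its median); such a margin covers the move from one level to the other and says nothing of the error left at the second. Applied to this step, the rule turns -54.9 kcal/mol into -50.5 kcal/mol (plus 4.4 kcal/mol); the calculation at B3LYP-D3(BJ)/def2-TZVP has -50.6 kcal/mol; the two values lie 0.1 kcal/mol apart, inside the margin.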